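Bonds to make and break in `CC(C)(OC(F)(F)F)[C:8]#[CH:5].C1CO[BH:2]O1>>CC(C)(OC(F)(F)F)/[CH:8]=[CH:5]/[B:2]1OCCO1`: C5-B2 forms, C8-H2 forms, and B2-H2 breaks. That makes two new bonds and one lost, all among the four atoms C5, C8, B2 and H2. C5-C8 is drawn triple on the left and double on the right. C5 is the terminal alkyne carbon and carries its own hydrogen. C8 carries the quaternary carbon, which holds two methyl groups and the oxygen of the trifluoromethyl ether. The borane is a five-membered ring of boron, two oxygens and two carbons, and that ring stays whole in the product. In the product, boron stands on C5 and the former H2 stands on C8.

The step drawn here, read from left to right, is a hydroboration of an alkyne by a free monomeric borane, boron and hydrogen adding to one side over four centres.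

What I want here is the barrier, and one saddle point can be quoted as several correct numbers. How high does it stand above the separated molecules? Which way does the figure go when the kind of energy changes, and by how much? What does the treatment of low modes do? What does the standard state do?

Convention for these notes: energies are given in electronic energy at ωB97M-V/def2-TZVP//B3LYP-D3(BJ)/def2-SVP in the gas phase and a barrier is counted from the separated molecules, unless something else is named. On that footing the calculation finds a barrier that comes to 34.8 kcal/mol above the separated molecules, in electronic energy at ωB97M-V/def2-TZVP//B3LYP-D3(BJ)/def2-SVP in the gas phase. Everything below starts from this bare electronic figure, one kind of energy at a time.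

Zero-point energy comes in to begin with: the barrier, counted from the separated molecules, moves by 0.2 kcal/mol when electronic energy with zero-point energy takes the place of electronic energy at B3LYP-D3(BJ)/def2-SVP in the gas phase: the two values count as about the same. Enthalpy is the next stop, and there the barrier, counted from the separated molecules, moves by 0.6 kcal/mol when enthalpy takes the place of electronic energy at B3LYP-D3(BJ)/def2-SVP in the gas phase: the two values count as about the same.

Then free energy, with the harmonic treatment, where the step has a barrier that comes to 46.8 kcal/mol above the separated molecules, in free energy (harmonic, 1 atm) at ωB97M-V/def2-TZVP//B3LYP-D3(BJ)/def2-SVP in the gas phase. Put as a shift, the barrier, counted from the separated molecules, rises by 12.0 kcal/mol when free energy (harmonic, 1 atm) takes the place of electronic energy at B3LYP-D3(BJ)/def2-SVP in the gas phase. Swapping the harmonic treatment for low modes after Grimme, the step has a barrier that comes to 47.6 kcal/mol above the separated molecules, in free energy (low modes after Grimme, 1 atm) at ωB97M-V/def2-TZVP//B3LYP-D3(BJ)/def2-SVP in the gas phase. As a shift, the barrier, counted from the separated molecules, rises by 12.8 kcal/mol when free energy (low modes after Grimme, 1 atm) takes the place of electronic energy at B3LYP-D3(BJ)/def2-SVP in the gas phase.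

The standard state of a dissolved species is the reference concentration at which its free energy is counted. Now the standard state changes, and with the harmonic treatment the step has a barrier that comes to 44.9 kcal/mol above the separated molecules, in free energy (harmonic, 1 M) at ωB97M-V/def2-TZVP//B3LYP-D3(BJ)/def2-SVP in the gas phase. Here the barrier, counted from the separated molecules, rises by 10.1 kcal/mol when free energy (harmonic, 1 M) takes the place of electronic energy at B3LYP-D3(BJ)/def2-SVP in the gas phase. With low modes after Grimme at that same standard state, the step has a barrier that comes to 45.7 kcal/mol above the separated molecules, in free energy (low modes after Grimme, 1 M) at ωB97M-V/def2-TZVP//B3LYP-D3(BJ)/def2-SVP in the gas phase. For this last kind, the barrier, counted from the separated molecules, rises by 10.9 kcal/mol when free energy (low modes after Grimme, 1 M) takes the place of electronic energy at B3LYP-D3(BJ)/def2-SVP in the gas phase.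

Now where the step leads. The step has a -48.1 kcal/mol reaction energy between the minima at the two ends of the path, in electronic energy at ωB97M-V/def2-TZVP//B3LYP-D3(BJ)/def2-SVP in the gas phase. The path also shows a -49.7 kcal/mol reaction energy between the minima at the two ends of the path, in electronic energy at B3LYP-D3(BJ)/def2-SVP in the gas phase.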